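In the step `Cc1c([c:9]c(N(C(=O)c2cc(c(cc2)CN2CCN(CC2)C)C(F)(F)F)C[CH:1]=[CH2:6])cc1)OC1CCN(CC1)C(CC)=O>>c1cc2N(C(c3cc(c(CN4CCN(C)CC4)cc3)C(F)(F)F)=O)C[C@@H:1]([c:9]2c(c1C)OC1CCN(C(CC)=O)CC1)[CH2:6]`, C9 is a ring carbon with an unpaired electron, flanked by the ring carbon that bears the amide nitrogen and by the ring carbon that bears the ether oxygen. The ether oxygen links the aryl ring to a piperidine ring whose nitrogen carries a propanoyl group, and a methyl group stands on the next ring carbon. The amide nitrogen carries a substituted benzoyl group and the allyl group, whose methylene joins it to C1; C1 is double-bonded to the terminal carbon C6. What happens here is an attack of an aryl radical on an allyl group that closes a five-membered ring. One bond forms, C1-C9. C6-C1 drops to a single bond, and the unpaired electron appears on C6, the methylene carbon outside the new ring. How close do C1 and C9 come at the saddle point, and what length does C6-C1 have there? The optimised geometries give C6-C1 measuring 1.32 Å at the reactant end. Next comes a C1-C9 distance of 2.25 Å at the saddle point, with a C6-C1 separation of 1.35 Å in the transition state. The new ring then shows a C1-C9 length of 1.52 Å at the path's end, with a C6-C1 separation of 1.49 Å at the end of the path. How high is the climb to this transition state, and where does the step finish in energy? Behind coordinates and energies stands a neural network potential, OrbMol v2. In this account, counting starts at the starting minimum, in gas-phase free energy (Grimme's treatment of low modes, 1 atm and 298 K). The calculation gives a 4.9 kcal/mol barrier. For the whole step it gives a -29.3 kcal/mol reaction energy, from start to end of the path. One initial conformer stands behind the barrier. The potential approximates ωB97M-V in def2-TZVPD.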